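Bonds to make and break in `CC(C)(C)[C:4]#[N+:8][N-:1]C.FC(F)(F)[C:7]#[CH:6]>>CC(C)(C)[c:4]1[n:8][n:1](C)[cH:6][c:7]1C(F)(F)F`: C4-C7 and N1-C6 form, and no bond breaks outright. The first molecule is a neutral three-atom chain with separated formal charges: C4 is triple-bonded to N8, N8 carries the formal plus charge and is singly bonded to N1, and N1 carries the formal minus charge. A tert-butyl group sits on C4 and a methyl group on N1, while N8 bears no group at all. The second molecule is a small alkyne, with C7 triple-bonded to C6. C6 is the terminal carbon and bears a hydrogen, and C7 bears a trifluoromethyl group. Four atoms do the bonding, then: C4 and N1 at the ends of the chain, C6 and C7 on the alkyne. Neither C4-N8 nor C7-C6 stays triple, and each of them ends up as a bond inside the new ring. The product's new feature is one five-membered ring of three carbons and two adjacent nitrogens. N8 and N1 have both lost their formal charges in it, and the product is drawn with no charges anywhere.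

This reaction's class has a card (a summary in numbers, counted over reactions of one class), which rests on 33 reactions of our own computing; each is, as drawn, a 1,3-dipolar cycloaddition of a nitrile imine to an alkyne; these reactions all pair a nitrile imine with a terminal alkyne; of each the card counts the path that bonds the substituted carbon of the alkyne to the carbon end of the dipole; each holds 10 to 15 non-hydrogen atoms in all. Measured from the separated molecules, every barrier here is an electronic energy at ωB97M-V/def2-TZVP//B3LYP-D3(BJ)/def2-SVP in the gas phase. The card's barriers have a median of 5.5 kcal/mol; eight of ten lie between 1.5 kcal/mol and 9.4 kcal/mol. For a member left out, the estimate by the others' median lies 2.3 kcal/mol from its calculated barrier on the mean; it comes within two kcal/mol for 52% of the members. Left out in its turn, this reaction is given 5.7 kcal/mol. The barrier that the calculation finds for this reaction is 0.5 kcal/mol. Of the card's barriers eight in ten fill a range, and this one lies under its lower end. The estimate came out 5.2 kcal/mol too high, a miss larger than the card's mean error of 2.3 kcal/mol. At the saddle point, C4-C7 measures 2.32 Å to 2.47 Å in eight of ten of the card's reactions, 2.36 Å by the card's estimate and 2.50 Å in the calculation; N1-C6 measures 2.28 Å to 2.45 Å in eight of ten of the card's reactions, 2.38 Å by the card's estimate and 2.30 Å in the calculation.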